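I start with the drawing of `C[C@H:8](NC=O)[CH2:5][OH:1]`. C8 carries a methyl group, the formamide nitrogen, the hydrogen H8 and the methylene carbon C5. C5 carries the hydroxyl oxygen O1. So the leaving group and the hydrogen sit on neighbouring carbons. The products are `[CH2:5]=[C:8](C)N[CH+][O-]` and `[OH2:1]`. I list the changes. O1-H8 forms. C8-H8 breaks. C5-O1 breaks. C8-C5 rises to a double bond, and the formyl carbon-oxygen double bond is drawn in the product as a charge-separated single bond, which is only a resonance form of the same amide group. The four atoms O1, C5, C8 and H8 close a ring of four atoms at the transition state. The nitrogen keeps all its bonds.

What would one expect from this alone? The forecaster reasoned that moving a hydrogen across the carbon-carbon bond inside so tight a ring should be costly. It reasoned that hydroxide would be a poor leaving group without any surroundings, and that a hydrogen on a saturated carbon should be hard to move. The forecaster thought the nitrogen on C8 would help only weakly, since C8 is not the carbon that it pictured giving up the oxygen. On the sequence, the forecaster argued that the carbon-oxygen bond should stretch first. It reasoned that this stretching would put positive character on C5, and that the hydrogen on C8 would only then become acidic enough to move over. The forecaster concluded that the transition state should be late, because it thought the hydrogen transfer would need the carbon-oxygen cleavage to be far gone. It expected no intermediate, so the path would run in one stage.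

Now I walk the path. I need conventions before any number: energies are given in electronic energy at B3LYP-D3(BJ)/def2-SVP in the gas phase, unless something else is named, and a barrier is counted from the minimum at the reactant end of the path. Also, the bond orders are of Wiberg's kind, in the IAO basis and the charges are IAO charges.

I go to a point close to the top and look at H8, caught between C8 and O1, and at the oxygen's hold on C5: 25% into the stretch of the path in which the bonds change, the electronic energy at B3LYP-D3(BJ)/def2-SVP in the gas phase stands at 63.9 kcal/mol above the minimum at the reactant end of the path; O1-H8 is 1.15 Å long (bond order 0.50), C8-H8 is 1.67 Å long (0.34), C5-O1 is 1.53 Å long (0.83).

Where is the saddle point itself? I commit: the transition state lies at 27% of the stretch of the path in which the bonds change. For the top of the climb the calculation finds a barrier in electronic energy above the minimum at the reactant end of the path at B3LYP-D3(BJ)/def2-SVP in the gas phase that comes to 64.1 kcal/mol. A single point on the same geometry gives a barrier in electronic energy above the minimum at the reactant end of the path at ωB97M-V/def2-TZVP//B3LYP-D3(BJ)/def2-SVP in the gas phase that comes to 67.4 kcal/mol. On the height, the blind forecast of 65.0 kcal/mol for the barrier in electronic energy above the minimum at the reactant end of the path at B3LYP-D3(BJ)/def2-SVP in the gas phase lies 0.9 kcal/mol over the calculated value and counts as a hit.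

Next question: how do the two bonds to H8 move relative to each other? Here along the path C8-H8 and O1-H8 change together. And the carbon-oxygen bond? C5-O1 is half changed at 59% of the stretch of the path in which the bonds change. Concerning the sequence of the oxygen's two bonds, the blind forecast that C5-O1 would change before O1-H8 along the path does not hold: along the path C5-O1 lags behind O1-H8. The forecast that the transition state would be late does not hold: judged by how far the bond changes have come, the transition state is central.

What remains is the departure of water from C5. I look at the end of the stretch, at the distance between C5 and O1 and at what remains of the energy: 98% into the stretch of the path in which the bonds change, the electronic energy at B3LYP-D3(BJ)/def2-SVP in the gas phase stands at 35.1 kcal/mol above the minimum at the reactant end of the path; O1-H8 is 0.97 Å long (bond order 0.88), C8-H8 is 2.65 Å long (0.01), C5-O1 is 2.07 Å long (0.16).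

Does anything interrupt the path between these points? With regard to its shape, the blind forecast that the path would run in one stage holds: the path runs in one stage.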